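What happens to this molecule in this step, and how much does its barrier depend on the way the energy is computed?

Start with the groups on and next to the reacting atoms, as the reaction is drawn: `COc1cccc([C:8]([CH:7]=[CH2:3])=[N+:4]=[N-:6])c1>>COc1cccc([C:8]2=[CH:7][CH2:3][N:6]=[N:4]2)c1`. On the left, C8 bears three groups: a benzene ring, the diazo unit and the vinyl group. As drawn, from left to right, this step is a 1,5-electrocyclisation of a vinyldiazo compound to a 3H-pyrazole.

The benzene ring carries a methoxy group meta to the ring carbon bound to C8. N4 is the middle atom of the diazo unit, bound to C8 and to N6, and it bears the formal positive charge. N6 is the end atom and bears the formal negative charge; it has no further substituent. In the vinyl group, C7 is attached to C8 and bears one hydrogen, and C3 is the methylene end with two hydrogens. Read along the chain, the atoms run C3, C7, C8, N4, N6, so C3 and N6 are its two ends.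

These two ends are the atoms that join: C3-N6 is the new bond. C3-C7 and C8-N4 drop to single bonds, and C7-C8 rises to a double bond. The product `COc1cccc([C:8]2=[CH:7][CH2:3][N:6]=[N:4]2)c1` carries a five-membered ring of three carbons and two nitrogens, and both formal charges are gone. C3 now bears N6 beside its two hydrogens, while C8 keeps the benzene ring.

Geometries from B3LYP-D3(BJ)/def2-SVP; on them electronic energies in the gas phase, barriers from the reactant at its lowest located minimum. This step's barrier reads 27.7 kcal/mol at M06-2X/def2-TZVP and 24.7 kcal/mol at ωB97M-V/def2-TZVP, a move by -3.0 kcal/mol. Over 54 steps of the class, computed alike, that change has a median of -3.4 kcal/mol; its middle eight tenths run from -3.8 kcal/mol to -3.0 kcal/mol: this step lies at the upper edge of that span. What to allow for on a next step of this class computed alike: 0.4 kcal/mol around the barrier at M06-2X/def2-TZVP with the class's median added, as in eight of ten or more of these steps. On this step itself 27.7 kcal/mol with the median added gives 24.3 kcal/mol, 0.4 kcal/mol from the 24.7 kcal/mol at ωB97M-V/def2-TZVP: within that allowance; without the median added the miss is 3.0 kcal/mol; this step is itself among the 54 steps counted.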